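Question: for the ring opening `O=[C:7]1NCC[CH2:5][NH:2]1>>[H]/[N:2]=[CH:5]/CCN[CH:7]=O`, what would one forecast from the structures alone for the barrier, for the lengths of the breaking bonds and for the position of the transition state, and what does the calculation give?

The forecaster thought at once of a hydrogen shift squeezed into a ring of four atoms. The forecaster reasoned that such a tight four-membered arrangement should carry a very high barrier. It reasoned that H5 would move as a hydride toward C7, and that C7 would be a poor acceptor for it. The forecaster argued that the two nitrogen atoms and the oxygen atom on that carbon should deactivate it, so that charge transfer would do little to stabilise the transition state; it was mistaken about the oxygen atom, which makes that carbon electrophilic. The forecaster held that the six-membered ring would release nothing that could push the step along. The forecaster judged that the product should lie above the reactant, and it concluded that the transition state would be late. At that geometry the forecaster expected C5-H5 to be stretched beyond a normal bond. It expected C7-N2 to be largely broken, with some double-bond character expected between N2 and C5.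

The drawn structures say this much. In the reactant `O=[C:7]1NCC[CH2:5][NH:2]1`, a six-membered ring, C7 bears the oxygen atom and is bonded to two nitrogen atoms, one of them N2, and N2 is bonded to C5, which bears H5. In the product `[H]/[N:2]=[CH:5]/CCN[CH:7]=O` the ring is open. C7-H5 forms, C5-H5 breaks, C7-N2 breaks, and N2-C5 rises to a double bond. The reacting atoms H5, C5, N2 and C7 form a ring of four atoms at the transition state.

Geometry comes next. The calculation gives a C5-H5 distance of 1.10 Å in the reactant as the data set optimised it and a C7-N2 distance of 1.39 Å. At the saddle point it gives 1.37 Å for C7-H5 and 1.51 Å for C5-H5 and 1.95 Å for C7-N2 at the transition state. For the new bond the calculation gives a C7-H5 distance of 1.11 Å in the product as the data set optimised it.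

How far has each bond changed? For this question, the bond orders are of Wiberg's kind, in the IAO basis and the charges are IAO charges, at B3LYP-D3(BJ)/def2-SVP on the data set's geometries. The calculation finds that C7-H5 has made 53% of its change in bond order at the transition state, that C5-H5 has made 66% of its change in bond order, and that C7-N2 has made 62% of its change in bond order. On the two breaking bonds: at the transition state, C5-H5 and C7-N2 are about equally far along. On the average: the three forming and breaking bonds have made 60% of their change in bond order on average at the transition state. The calculation also gives a bond order of 1.31 for N2-C5 and a synchronicity of 0.94 at the transition state.

The charges speak to the hydride picture. The calculation gives H5 with a charge of 0.14 e in the reactant as the data set optimised it and C7 with a charge of 0.48 e. At the saddle point it gives H5 with a charge of -0.01 e at the transition state and C7 with a charge of 0.43 e.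

Now the energies: what follows is electronic energy with zero-point energy at B97-D3/def2-mSVP in the gas phase wherever nothing else is named, with each barrier counted from the reactant as the data set optimised it. The energies at B97-D3/def2-mSVP are those of the data set of Grambow, Pattanaik and Green; the set checked that the motion of the imaginary mode fits the bonds that change and reports no path followed down from the saddle point; bond orders, charges and any energy named at B3LYP-D3(BJ)/def2-SVP are ours, on the data set's geometries. For the forward step the calculation gives a barrier of 88.5 kcal/mol in electronic energy with zero-point energy at B97-D3/def2-mSVP in the gas phase (above the reactant as the data set optimised it). Between the two sides it gives a reaction energy of 21.1 kcal/mol in electronic energy with zero-point energy at B97-D3/def2-mSVP in the gas phase (between the two sides as the data set optimised them). For the back reaction it gives a reverse barrier of 67.4 kcal/mol in electronic energy with zero-point energy at B97-D3/def2-mSVP in the gas phase (above the product as the data set optimised it).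

The verdicts, item by item. On the barrier: the blind forecast of 78.0 kcal/mol for the barrier in electronic energy with zero-point energy at B97-D3/def2-mSVP in the gas phase (above the reactant as the data set optimised it) came out 10.5 kcal/mol too low. On the carbon-hydrogen bond that breaks: the blind forecast of 1.42 Å for C5-H5 at the transition state came out 0.09 Å too short, which counts as a hit. On the ring bond that breaks: the forecast of 2.00 Å for C7-N2 came out 0.05 Å too long, which counts as a hit. On the position of the saddle point: the blind forecast that the transition state would be late does not hold: the transition state is central.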